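What has to happen, bond by bond, in `O=[C:9]1[CH2:3][CH2:5][C@@H:2]1OC(F)(F)F>>O=[C:9]=[CH2:3].FC(F)(F)O[CH:2]=[CH2:5]`, and which molecules stand on each side?

As drawn, from left to right, this step is a [2+2] cycloreversion of a cyclobutanone to a ketene and an alkene.

Two bonds have to break, C3-C5 and C2-C9, and on the product side no pair of atoms is joined that was unjoined in the reactant. What is new there are two double bonds: C3-C9 rises to a double bond, and C5-C2 rises to a double bond. The reactant `O=[C:9]1[CH2:3][CH2:5][C@@H:2]1OC(F)(F)F` is a cyclobutanone with one substituent, and its ring has four members. C9 is the carbonyl carbon of that ring, C3 and C5 are its two methylene carbons, and C2 is its methine carbon, which carries the trifluoromethoxy group through the group's oxygen and is drawn as a stereocentre. The bond C3-C5 joins the two methylene carbons, and the bond C2-C9 joins the substituted carbon to the carbonyl carbon. These two bonds share no atom. On the product side the ring is gone and two separate molecules stand in its place. The ketene `[CH2:3]=[C:9]=O` is made of C9 and C3, with the carbonyl oxygen on C9 and C3 as its methylene end. The alkene `[CH2:5]=[CH:2]OC(F)(F)F` is made of C2 and C5: C5 is its methylene end, and C2 carries the trifluoromethoxy group and one hydrogen. The stereocentre drawn at C2 is gone on this side.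

The geometries, the harmonic frequencies and the energies all come from one level, B3LYP-D3(BJ)/def2-SVP in the gas phase; both reaction energies are differences between the separate, relaxed molecules of the two sides, product side less reactant side; in this class one molecule becomes two. For this step the calculation gives a reaction energy of 24.2 kcal/mol in electronic energy and of 19.2 kcal/mol with zero-point energy: its correction is -5.0 kcal/mol. Every vibration keeps some energy even at absolute zero, its zero-point energy; one molecule ends as two, so some vibrations have turned into free motion, and the product side holds less zero-point energy. Taking every class together, over 8,144 computed steps in which one molecule becomes two, none larger than 24 non-hydrogen atoms, the corrections have their median at -3.8 kcal/mol; -5.0 kcal/mol to -2.4 kcal/mol holds four in five; a step of an unknown class can go by this: take 3.8 kcal/mol off its electronic reaction energy, give or take 1.4 kcal/mol. The 53 steps counted for this class have their median correction at -4.6 kcal/mol, and four in five of the corrections lie between -5.0 kcal/mol and -4.4 kcal/mol; the step told here stands at the lower end of that range. With the class known, take 4.6 kcal/mol off a further step's electronic reaction energy to get the one with zero-point energy, with a margin of 0.4 kcal/mol, that range's farthest reach from its median; a margin here is on the correction alone, not on the reaction energy's own accuracy. For this step the coarser estimate is 20.4 kcal/mol, the computed value 19.2 kcal/mol: 1.2 kcal/mol away, inside the coarser rule's margin of 1.4 kcal/mol. By the class's median, 24.2 kcal/mol less 4.6 kcal/mol, the estimate for this step is 19.6 kcal/mol: a gap of 0.4 kcal/mol to the computed 19.2 kcal/mol, inside the class's margin of 0.4 kcal/mol; on this step the class's rule is the closer of the two.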